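Notes to self on the blind forecast for this step. What the forecaster could see: the two drawn molecules, the product, the list of bonds that change, and the method to be used. What it could not see: any energy, length or bond order from the calculation.

The structures first. Partner A is `CO[CH:9]=[C:4]=O`, which bears C4 and C9, and partner B is `[CH:3]1=[CH:7]OCCC1`, which bears C3 and C7. In partner A, C4 is the middle carbon of the cumulated unit, with the oxygen on one side and C9 on the other. C9 bears the methoxy group. In partner B, C7 is the ring carbon next to the ring oxygen, and C3 is its neighbour in the double bond. The whole reaction is `CO[CH:9]=[C:4]=O.C1CO[CH:7]=[CH:3]C1>>CO[C@@H:9]1[C:4](=O)[C@H:7]2OCCC[C@@H:3]12`. Two new bonds close a ring of four carbons: C9-C3 forms and C4-C7 forms. The new ring shares the C7-C3 edge with the six-membered ring that was already there.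

Now the forecast. The forecaster reasoned that C4 is the electrophilic carbon of partner A, and that it would engage the alkene well before C9 does. The bond at C4 should therefore be the shorter of the two at the saddle point, with the bond at C9 trailing at a longer distance. The forecaster argued that the ring oxygen makes C3 the nucleophilic end of partner B, so that the natural pairing would be C4 with C3. The pairing asked about joins C4 to the oxygen-bearing carbon, and to the forecaster this worked against the polarization of both molecules. It reasoned that positive charge would build up where the ring oxygen could not stabilise it, and that the methoxy group would be of no help. The forecaster concluded that the barrier would be raised over the natural pairing yet still be accessible. With one bond expected to be largely made, the other expected to be only starting, and a raised barrier, the forecaster judged that the transition state would be central.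

On to the calculation, geometry before energy. The optimised saddle point has C4-C7 measuring 1.80 Å at the transition state. About this bond: the forecast of 1.98 Å for C4-C7 came out 0.18 Å too long. The other new bond shows up as C9-C3 measuring 2.67 Å. The forecast of 2.55 Å for C9-C3 came out 0.12 Å too short, which counts as a hit. For reference, the finished ring has C9-C3 measuring 1.57 Å at the product end of the path and C4-C7 measuring 1.56 Å.

Next question: how high is the climb? A word on conventions: what follows is electronic energy at PBE0-D3(BJ)/def2-TZVP on geometries from B3LYP-D3(BJ)/def2-SVP in the gas phase wherever nothing else is named, with each barrier counted from the separated molecules. On the level of the geometries the calculation gives a barrier of 12.1 kcal/mol in electronic energy above the separated molecules at B3LYP-D3(BJ)/def2-SVP in the gas phase. That number can be split up. Bending the two molecules costs 23.7 kcal/mol of electronic energy to distort partner A into its transition-state shape at B3LYP-D3(BJ)/def2-SVP in the gas phase and 10.4 kcal/mol of electronic energy to distort partner B into its transition-state shape at B3LYP-D3(BJ)/def2-SVP in the gas phase. Against this stands an electronic interaction energy of -21.9 kcal/mol between the two distorted partners at the transition state at B3LYP-D3(BJ)/def2-SVP in the gas phase. With the refined energies, the saddle point corresponds to a barrier of 11.7 kcal/mol in electronic energy above the separated molecules at PBE0-D3(BJ)/def2-TZVP//B3LYP-D3(BJ)/def2-SVP in the gas phase. As for the height, the blind forecast of 22.0 kcal/mol for the barrier in electronic energy above the separated molecules at PBE0-D3(BJ)/def2-TZVP//B3LYP-D3(BJ)/def2-SVP in the gas phase came out 10.3 kcal/mol too high. The product side comes with a reaction energy of -32.9 kcal/mol in electronic energy between the separate, relaxed molecules of the two sides at PBE0-D3(BJ)/def2-TZVP//B3LYP-D3(BJ)/def2-SVP in the gas phase.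

Last question: where along the way does the saddle point sit? For the bookkeeping, the bond orders are of Wiberg's kind, in the IAO basis and the charges are IAO charges, at B3LYP-D3(BJ)/def2-SVP. Bond by bond, C4-C7 has made 59% of its change in bond order at the transition state, and C9-C3 has made 20% of its change in bond order. On average the two forming bonds stand at 39% of their change in bond order. Regarding the position of the saddle point, the blind forecast that the transition state would be central does not hold: the transition state is early.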